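What happens, bond by bond, in the step `C[N+:2](=[CH2:9])[CH-:4]/[CH:7]=[C:8](/c1ccccc1Cl)[CH3:5]>>C[N:2]([CH3:9])/[CH:4]=[CH:7]\[C:8](c1ccccc1Cl)=[CH2:5]`, and how high is its barrier?

H5 sits on C5, a methyl carbon attached to C8. C8 also carries the chlorophenyl ring and is double-bonded to C7. C7 is joined to C4, which bears the formal negative charge and is bonded to N2. N2 bears the formal positive charge, a methyl group and the methylene carbon C9, the atom that receives the hydrogen.

The step drawn here, read from left to right, is a [1,6] shift of hydrogen from a methyl group, cis to the dipole on the far carbon of the vinyl group, to the methylene end of a vinyl azomethine ylide, giving an N-methyl-1-aminodiene.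

As drawn, H5-C5 breaks and H5-C9 forms. In the same step C5-C8 rises to a double bond and C7-C4 rises to a double bond, while C8-C7 drops to a single bond and N2-C9 drops to a single bond. In the product C9 is a second methyl group on N2, and C5 is a methylene carbon on C8. This leaves several questions open. How is the hydrogen held between C5 and C9 at the saddle point? Does one of its two bonds run ahead of the other? Does H5 change its charge on the way across?

The saddle point, a structure with a single imaginary frequency of 883i cm-1, holds the hydrogen with 1.52 Å for H5-C9 and 1.28 Å for H5-C5 at the transition state. The ends of the path supply the scale: H5-C5 at 1.12 Å at the reactant end of the path and H5-C9 at 1.11 Å at the product end of the path. Charges are IAO charges and bond orders are Wiberg bond orders in the IAO basis, at B3LYP-D3(BJ)/def2-SVP. How far has each of the two bonds come on that measure? H5-C5 has covered 34% of the way to its product bond order at the transition state, and H5-C9 has covered 33% of the way to its product bond order. H5-C5 and H5-C9 are about equally far along at the transition state. Along the carbon chain the same structure carries a bond order of 1.44 for C7-C4 at the transition state and a bond order of 1.41 for C8-C7. For the moving hydrogen, the calculation shows H5 with a charge of 0.13 e at the reactant end of the path and H5 with a charge of 0.13 e at the transition state.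

Where between reactant and product does this structure lie? The transition state is early, and the path runs in one stage.

How high is the barrier? Unless the sentence names something else, read every energy as electronic energy at ωB97M-V/def2-TZVP on geometries from B3LYP-D3(BJ)/def2-SVP in the gas phase and every barrier as measured from the minimum at the reactant end of the path. For this step the computed result is a 5.4 kcal/mol barrier at ωB97M-V/def2-TZVP//B3LYP-D3(BJ)/def2-SVP in the gas phase, in electronic energy, above the minimum at the reactant end of the path. What does a polar continuum do to it? The barrier, counted from the reactant at its lowest located minimum, rises by 1.2 kcal/mol on the way from the gas phase into the SMD (solvation model based on density) continuum model of acetonitrile, at B3LYP-D3(BJ)/def2-SVP, in electronic energy.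

Where does the step end? The path closes with a -25.6 kcal/mol reaction energy at ωB97M-V/def2-TZVP//B3LYP-D3(BJ)/def2-SVP in the gas phase, in electronic energy, between the minima at the two ends of the path.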